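I begin with what the forecaster had in front of it: the structures, the bonds that change, the level, the medium and the question. It had no number of the calculation. I take the same starting point and read the drawing.

`c1c[c:9]([S@@+:3]([CH2-:2])[CH2:7][CH3:5])ccn1>>c1c[c:9]([S:3][CH3:2])ccn1.[CH2:7]=[CH2:5]`

I go through the left side atom by atom. S3 carries three groups: the pyridine ring through C9, the carbon C2, and an ethyl group through C7. S3 has the formal positive charge. C2 has the formal negative charge. H5 is on C5, the end carbon of the ethyl group. Now the right side. C2 has become a methyl group on sulfur, and C7 and C5 have left as an alkene. So H5-C2 forms, H5-C5 breaks and C7-S3 breaks. C5-C7 rises to a double bond. I commit to that reading.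

As drawn, from left to right, this step is an alpha',beta elimination of a free sulfonium ylide over five centres, the ylide carbon taking the beta hydrogen, giving an alkene and a sulfide.

Next I retell the forecast, before any number. The forecaster reasoned that C2 would reach back and pluck H5 from C5 in one cyclic move. The forecaster thought that the pyridine ring would stabilise the carbanion on C2 and blunt its basicity. That should raise the barrier. The forecaster reasoned that the same ring would make the departing sulfide a better leaving group. That should favour advanced breaking of C7-S3. The forecaster judged that the ethyl hydrogens would be unactivated. The transfer of H5 would then have to go a good way before much stabilisation came. The forecaster expected the two breaking bonds to run roughly in step. From all this the forecaster guessed a figure for the barrier and a stretched length for each of H5-C5 and C7-S3. The transition state should stand near the middle of the path.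

Now I leave the forecast and go to the calculation. I need the convention before any energy. Unless something else is named, an energy here is a free energy (harmonic, 1 M) at ωB97M-V/def2-TZVP on geometries from B3LYP-D3(BJ)/def2-SVP in the gas phase, and a barrier is counted from the minimum at the reactant end of the path.

How high is the climb? I take the levels one after the other. On the geometries optimised at B3LYP-D3(BJ)/def2-SVP, the saddle point's and those of the minima on both sides, the barrier in free energy (harmonic, 1 M) above the minimum at the reactant end of the path in the gas phase comes to 9.3 kcal/mol at B3LYP-D3(BJ)/def2-SVP, 13.1 kcal/mol at B3LYP-D3(BJ)/def2-TZVP, 15.0 kcal/mol at M06-2X/6-311+G(d,p), 10.9 kcal/mol at PBE0-D3(BJ)/def2-SVP and 18.7 kcal/mol at ωB97M-V/def2-TZVP. The blind forecast of 23.0 kcal/mol for the barrier in free energy (harmonic, 1 M) above the minimum at the reactant end of the path at ωB97M-V/def2-TZVP//B3LYP-D3(BJ)/def2-SVP in the gas phase came out 4.3 kcal/mol too high.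

And the step as a whole? The two ends of the path differ by a -34.9 kcal/mol reaction energy in free energy (harmonic, 1 M) between the minima at the two ends of the path at ωB97M-V/def2-TZVP//B3LYP-D3(BJ)/def2-SVP in the gas phase.

I turn to the saddle point itself. It has a single imaginary frequency of 509i cm-1. The path has a single stage.

I take the breaking bond to hydrogen now. The path starts with H5-C5 at 1.10 Å at the reactant end of the path. The saddle point has H5-C5 at 1.22 Å at the transition state. The forecast of 1.40 Å for H5-C5 came out 0.18 Å too long.

The bond to sulfur comes next. The path starts with C7-S3 at 1.86 Å at the reactant end of the path. The saddle point has C7-S3 at 2.36 Å at the transition state. The forecast of 2.35 Å for C7-S3 came out 0.01 Å too short, which counts as a hit.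

That leaves the forming bond. The optimised structure has H5-C2 at 1.71 Å. The other end of the path has H5-C2 at 1.10 Å at the product end of the path. H5-C5 at the transition state, 1.22 Å, is shorter than H5-C2, 1.71 Å. The four atoms of the breaking side lie with an angle H5-C5-C7-S3 of 1° at the transition state.

What moves in the imaginary mode? I go bond by bond. Of the stretching of the three forming and breaking bonds in the imaginary mode, H5-C2 makes up 74%. Of the stretching of the three forming and breaking bonds in the imaginary mode, H5-C5 makes up 20%. Of the stretching of the three forming and breaking bonds in the imaginary mode, C7-S3 makes up 6%.

Lengths alone leave me short, so I want bond orders and charges. By bond order is meant the Wiberg bond order in the IAO basis, by charge the IAO charge, at B3LYP-D3(BJ)/def2-SVP. The saddle point has a bond order of 0.27 for H5-C2 at the transition state and a bond order of 0.68 for H5-C5. The bond to sulfur stands at a bond order of 0.40 for C7-S3. The bond order of C7-S3 at the transition state, 0.40, is smaller than that of H5-C5, 0.68. The alkene bond has a bond order of 1.27 for C5-C7 at the transition state.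

Now the two atoms of the ylide. The reactant end has a charge of 0.75 e on S3 at the reactant end of the path and a charge of -0.81 e on C2. The saddle point has a charge of 0.49 e on S3 at the transition state and a charge of -0.64 e on C2.

How far has each bond come? I go through them in turn. H5-C2 has made 28% of its change in bond order. H5-C5 has made 29% of its change in bond order. C7-S3 has made 54% of its change in bond order. So the two breaking bonds run less in step than the forecaster expected, with C7-S3 ahead of H5-C5. On average the three forming and breaking bonds stand at 37% of their change in bond order. The blind forecast that the transition state would be central does not hold: the transition state is early.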